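Here is a chain of benzene rings worth a careful look. A ring bearing a fluorine and a methoxy group is bonded straight to a central ring, and that central ring reaches a far ring through a methylene and ether oxygen bridge, with a branched carboxylic acid side chain on the far ring: `COc1cc[c:1]([c:9]([cH:8]1)-[c:10]1[cH:5]cc(COc2cc([C@@H](CC(O)=O)C)ccc2)c[c:6]1C(C)(C)[CH3:7])[F:3]`.

The source of both geometries and energies is OrbMol v2, which is a neural network potential. The joint to watch is C9-C10, the single bond between the fluoro ring and the central ring, while the bridge, the far ring and its acid chain ride along untouched. What happens here is a biaryl-type turn through the plane. Next to the axis, C1 bears a fluorine, C8 bears a hydrogen, C6 bears a branched alkyl carbon and C5 bears a hydrogen. That alkyl carbon is the centre of a tertiary butyl group, and H7 sits on a methyl group of it, while H5 is the hydrogen on C5 and H8 the hydrogen on C8. In the flat form C1 lines up with C5, and C8 with C6. No bond forms or breaks along the way, and the start and the end are drawn alike.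

The drawing leaves several things open. How far from flat do the rings sit at rest, and do they get truly flat on the way over? How tight do the contacts get on each edge as the rings pass? Does the bond C9-C10 stretch, and does the angle at C9 open? What does the passage cost, and are the two resting forms level?

Take the shape of the turn first. The angle between the two ring planes reads 1° at the saddle, against about 85° at the start and about 85° at the end. The dihedral angle C1-C9-C10-C6 measures 179° at the saddle point. Now look at the edges in turn. On the edge where C1 faces C5, the closest contact at the transition state is F3···H5 at 1.86 Å. At the transition state, where C8 meets C6, H8···H7 is down to 1.98 Å. Then come the axis and the angle beside it. C9-C10 is 1.52 Å in the transition state, against 1.49 Å at the start and 1.50 Å at the end. The angle C8-C9-C10 goes from 122° at the start to 123° in the transition structure and to 122° at the end.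

Now the cost. Gas-phase electronic energy is meant, measured from the starting form, unless said otherwise. The turn crosses a saddle point 19.7 kcal/mol above the start in electronic energy and carries a free energy barrier of 21.9 kcal/mol at 298 K (Grimme's treatment of low modes). The path began from one starting conformer. End minus start comes to 0.4 kcal/mol in electronic energy, and the two count as level. The potential aims to copy ωB97M-V with def2-TZVPD. In free energy at 298 K, end minus start is 0.1 kcal/mol. A second flat form, C1 beside C6, was left out.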